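The bonds at stake in `CC[N:6](/[CH:4]=[N:3]/c1cccc(F)c1)[C:8](C)=O>>CC/[N:6]=[CH:4]/[N:3](c1cccc(F)c1)[C:8](C)=O` are two: C8-N3 forms and C8-N6 breaks. As drawn, from left to right, this step is a 1,3-shift of an acyl group between the two nitrogens of an amidine. On the left, the acetyl group stands on N6, which also bears the ethyl group and is joined to C4 by a single bond, while C4 is double-bonded to N3, the nitrogen that carries the fluorophenyl ring. On the right, the acetyl group stands on N3, which holds the ring, C8 and C4, and N6 keeps its ethyl group and C4. N6-C4 rises to a double bond and C4-N3 drops to a single bond. C8 keeps its methyl group and its oxygen throughout.

The saddle point and the minima on both sides were optimised at B3LYP-D3(BJ)/def2-SVP, in gas phase; each other level in this discussion is a single point on those geometries. What follows concerns this one saddle point and gives no ruling among the levels. How far does its barrier differ from level to level? How high is it at each? And what separates reactant and product at each?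

Here the level is B3LYP-D3(BJ)/def2-SVP in the gas phase, energies are told in electronic energy and a barrier is measured from the reactant at its lowest located minimum, save where something else is named. The single-point levels can be taken in turn. Set against B3LYP-D3(BJ)/def2-SVP, B3LYP/6-31G(d)//B3LYP-D3(BJ)/def2-SVP moves the barrier, counted from the reactant at its lowest located minimum, by 0.7 kcal/mol: the two values count as about the same; both barriers are in electronic energy in the gas phase. The other single-point level comes next. Set against B3LYP-D3(BJ)/def2-SVP, ωB97X-D/6-311+G(d,p)//B3LYP-D3(BJ)/def2-SVP moves the barrier, counted from the reactant at its lowest located minimum, by 0.9 kcal/mol: the two values count as about the same; both barriers are in electronic energy in the gas phase.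

The barriers themselves can now be set out, beginning with the level of the geometries. For this saddle point the calculation gives a 39.1 kcal/mol barrier above the reactant at its lowest located minimum, in electronic energy at B3LYP-D3(BJ)/def2-SVP in the gas phase. The next single-point level yields a 39.8 kcal/mol barrier above the reactant at its lowest located minimum, in electronic energy at B3LYP/6-31G(d)//B3LYP-D3(BJ)/def2-SVP in the gas phase. The remaining level yields a 40.0 kcal/mol barrier above the reactant at its lowest located minimum, in electronic energy at ωB97X-D/6-311+G(d,p)//B3LYP-D3(BJ)/def2-SVP in the gas phase.

The end points remain, in the same order of levels. In the calculation, reactant and product are separated by a 6.3 kcal/mol reaction energy between the reactant and the product, each at its lowest located minimum, in electronic energy at B3LYP-D3(BJ)/def2-SVP in the gas phase. The next entry is a 6.5 kcal/mol reaction energy between the reactant and the product, each at its lowest located minimum, in electronic energy at B3LYP/6-31G(d)//B3LYP-D3(BJ)/def2-SVP in the gas phase. The remaining level returns a 5.1 kcal/mol reaction energy between the reactant and the product, each at its lowest located minimum, in electronic energy at ωB97X-D/6-311+G(d,p)//B3LYP-D3(BJ)/def2-SVP in the gas phase.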